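Two neighbouring carbons carry the reacting groups in `C[CH2:5][C@H:8](CC=O)[N+:7](C)(C)[O-:1]>>C/[CH:5]=[CH:8]/CC=O.C[N:7](C)[OH:1]`. As drawn, from left to right, this step is a Cope elimination. C8 bears one hydrogen, a methylene group that leads on to the aldehyde, and N7, and it is the one stereocentre of the reactant. C5 is a methylene carbon that stands between C8 and a methyl group. N7 carries two methyl groups and O1, with a formal positive charge on N7 and a formal negative charge on O1, and the reactant is a neutral amine oxide. H5 is one of the two hydrogens on C5. H5 passes from C5 to O1: H5-C5 breaks and H5-O1 forms. C8-N7 breaks as well, and N7 leaves with O1 and its two methyl groups in the neutral hydroxylamine `C[N:7](C)[OH:1]`, where neither N7 nor O1 has a formal charge. C5-C8 rises to a double bond in the alkene `C/C=C/CC=O`, drawn with its methyl group and its methylene group trans across that bond.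

The level is B3LYP-D3(BJ)/def2-SVP throughout, and the kind of energy is electronic; every barrier is taken from the reactant at its lowest located minimum; nothing was optimised in a solvent model: the gas-phase geometries are kept, and the energy in such a model is computed on them as they are. This step's barrier stands at 20.6 kcal/mol in the gas phase and at 26.1 kcal/mol in a conductor-like polarizable continuum model of acetonitrile; the shift with the change of medium is +5.5 kcal/mol. Across the 73 steps counted in this class, a median shift of +4.5 kcal/mol is found, and a span of +2.5 kcal/mol to +5.5 kcal/mol for eight of ten; this step is one of the counted; it lies at the upper edge of that span. Should a further step of the class come up, the class's rule gives that step's barrier in the conductor-like model of acetonitrile as the one in the gas phase plus 4.5 kcal/mol; the margin that goes with the estimate is 2.0 kcal/mol, the farthest that the span runs from its median; the margin tells how well the one medium's barrier can stand in for the other's, nothing on the continuum model's accuracy. Carried out on this step, the rule gives 20.6 kcal/mol plus 4.5 kcal/mol, that is 25.1 kcal/mol; the calculation in the conductor-like model of acetonitrile gives 26.1 kcal/mol, a distance of 1.0 kcal/mol, inside the margin; with nothing added the gap would be 5.5 kcal/mol. With the geometries unchanged, a better level, ωB97M-V/def2-TZVP, gives this step a gas-phase barrier of 29.4 kcal/mol.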